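Begin with what sits on and next to the atoms that react in `C[N-:7][N+:9]#[C:4]C(F)(F)F.C[C:5](C)=[CH2:8]>>C[N:7]1[N:9]=[C:4](C(F)(F)F)[C:5](C)(C)[CH2:8]1`. In the nitrile imine `C[N-:7][N+:9]#[C:4]C(F)(F)F` the reacting atoms form a chain of three: N7 has a formal negative charge and carries a methyl group, N9 has a formal positive charge, and C4, triple-bonded to N9, carries a trifluoromethyl group. In the alkene `C[C:5](C)=[CH2:8]` the double bond runs between C5 and C8. C5 carries two methyl groups and no hydrogen, and C8 is a methylene end with two hydrogens and no other group.

As drawn, from left to right, this step is a 1,3-dipolar cycloaddition of a nitrile imine to an alkene.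

The two ends of the chain, C4 and N7, are the atoms that bond to the alkene. C4 meets C5, the carbon with the two methyl groups, and the C4-C5 bond forms. N7 meets C8, the methylene end, and the N7-C8 bond forms. The C5-C8 bond drops to a single bond. The C4-N9 bond is triple as drawn in the reactant and double as drawn in the product. No bond is drawn as broken, and every atom of both reactants stays in the one product. The formal charges on N7 and N9 are gone as drawn.

The product `C[N:7]1[N:9]=[C:4](C(F)(F)F)[C:5](C)(C)[CH2:8]1` is a neutral five-membered ring, closed by the two new bonds. In it C4 bears the trifluoromethyl group and a double bond to N9, C5 bears its two methyl groups, and N7 bears its methyl group and the methylene carbon C8.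

Electronic energies in the gas phase, barriers from the separated molecules; both levels on geometries from B3LYP-D3(BJ)/def2-SVP. This step's barrier is 3.9 kcal/mol at B3LYP-D3(BJ)/def2-SVP and 9.3 kcal/mol at ωB97M-V/def2-TZVP: it moves by +5.4 kcal/mol. In its class, 173 steps computed alike, the same change comes to +3.7 kcal/mol in the median and to between +3.0 kcal/mol and +5.3 kcal/mol in eight of ten: this step lies over the upper end of that span. For a next step of this class computed alike: add the class's median to the barrier at B3LYP-D3(BJ)/def2-SVP and allow for 1.6 kcal/mol: so near the sum came to the barrier at ωB97M-V/def2-TZVP in eight of ten or more of these steps. For this step the sum did not come within the allowance: 7.6 kcal/mol, 1.7 kcal/mol from its barrier at ωB97M-V/def2-TZVP.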